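`c1ccc(O[C:3]([CH:4]=[C:7]=[O:1])=[O:6])cc1.FC(F)C[CH:8]=[O:10]>>FC(F)C[C@@H:8]1[O:6][C:3](Oc2ccccc2)=[CH:4][C:7](=[O:1])[O:10]1`

`Cl[C:3]([CH:4]=[C:7]=[O:1])=[O:6].FC(F)C[CH:8]=[O:10]>>FC(F)C[C@H:8]1[O:6][C:3](Cl)=[CH:4][C:7](=[O:1])[O:10]1`

One class holds both reactions shown: taken from left to right as drawn, either one is a [4+2] cycloaddition of an alpha-oxoketene with a carbonyl compound to a 1,3-dioxin-4-one.

Same in the phenoxy member and the chloro member: the aldehyde on the left-hand side, with C8 doubly bonded to O10 and a difluoroethyl chain on C8, and the core of the alpha-oxoketene beside it, where C3 carries O6 as a carbonyl and is singly bonded to C4, and C4 is doubly bonded to C7. Each left-hand side is two separate molecules. Each right-hand side is one molecule with a six-membered ring. That ring runs C8, O6, C3, C4, C7, O10, closing on C8.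

New on the right-hand side are O6-C8 and C7-O10: two bonds form, each tying an atom of the alpha-oxoketene to an atom of the aldehyde. Nothing breaks outright; what is gone is double bonds. O6-C3 drops to a single bond, C4-C7 drops to a single bond, and C8-O10 drops to a single bond. C3-C4 rises to a double bond.

The one group that is changed sits on C3: a phenoxy group, bound through its oxygen, in the phenoxy member, and a chlorine atom in the chloro member. It stays on C3 on both sides, directly on an atom whose bonds change. On the left-hand side, C3 is the carbonyl carbon. On the right-hand side, C3 is a ring atom at one end of the double bond to C4, and next to O6, which carries the new bond to C8.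

A reaction energy is, for both members, the difference between the separate, relaxed molecules of the two sides, left-hand side subtracted from right-hand side; lower means more negative or less positive, and a lower member is named only where the two differ by more than 1.0 kcal/mol; structures are not part of the comparison: reactants and products are those optimised at B3LYP-D3(BJ)/def2-SVP for both levels; gas phase and electronic energy are common to the four reaction energies.

At B3LYP/def2-SVP, -17.6 kcal/mol is computed as the reaction energy of the phenoxy member, -18.4 kcal/mol as that of the chloro member: a difference of 0.8 kcal/mol, too close to call.

The phenoxy member's reaction energy at B3LYP-D3(BJ)/def2-SVP amounts to -24.3 kcal/mol, the chloro member's to -23.1 kcal/mol; the phenoxy member's reaction energy is the lower of the two, by 1.2 kcal/mol.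

On paper, the chloro member's reaction forwards and the phenoxy member's backwards add up to an exchange, whose energy is the chloro member's reaction energy less the phenoxy member's.

The step from B3LYP/def2-SVP to B3LYP-D3(BJ)/def2-SVP changes the reaction energy of the phenoxy member by -6.7 kcal/mol and that of the chloro member by -4.7 kcal/mol; the difference between the two changes by 2.0 kcal/mol, from -0.8 kcal/mol to +1.2 kcal/mol.

From 470 reactions of this class 828 pairs were formed and counted: 0.5 kcal/mol is the median size of a difference's change, 5.6 kcal/mol that of a reaction energy's shift; in eight pairs out of ten the change is 1.1 kcal/mol or less; for the 572 pairs that can be ranked at B3LYP/def2-SVP, the ranking at B3LYP-D3(BJ)/def2-SVP is the same in 503, reversed in 1 and too close to call in 68; the pairs counted for the class include this pair.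

For one more pair from the class, no correction is applied: the difference at B3LYP/def2-SVP is taken over at B3LYP-D3(BJ)/def2-SVP, and eight times out of ten that misses by 1.1 kcal/mol or less; of the 572 ranked pairs the ranking survives in 503; single reaction energies are shifted at least twice as much, 5.6 kcal/mol against 0.5 kcal/mol in the median; the accuracy of either level is not what these counts test.

In this pair the difference changes by 2.0 kcal/mol, outside the rule's 1.1 kcal/mol; the call is too close at B3LYP/def2-SVP; at B3LYP-D3(BJ)/def2-SVP the lower reaction energy belongs to the phenoxy member.

How often such an estimate holds was counted on some computed cases of the class; for further cases it may hold less often.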